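`COC(=O)O[C:7]1=[CH:8][C@H:4](c2ccccc2)[O:2][C:3](=O)[CH2:9]1`

Which groups sit where, and what can be trusted before any number arrives? The ring of the reactant has six atoms: C7, C8, C4, O2, C3 and C9. C4 carries a phenyl ring and a hydrogen and is bonded to the ring oxygen O2. C3 is the carbonyl carbon of the lactone, and its neighbour C9 is a methylene. C7 carries a methyl carbonate group through oxygen and is doubly bonded to C8.

The step as drawn is `COC(=O)O[C:7]1=[CH:8][C@H:4](c2ccccc2)[O:2][C:3](=O)[CH2:9]1>>COC(=O)O[C:7](/[CH:8]=[CH:4]/c1ccccc1)=[CH2:9].O=[C:3]=[O:2]`. As drawn, from left to right, this step is a retro-hetero-Diels-Alder loss of carbon dioxide from a 3,6-dihydro-2-pyranone to a diene.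

The drawing already says what must change: C9-C3 and C4-O2 break, C9-C7, C8-C4 and O2-C3 each rise to a double bond, and C7-C8 drops to a single bond. C3 leaves with its two oxygens as carbon dioxide.

What might one expect from this alone? The forecaster reasoned that two sigma bonds must break in one step. The phenyl ring on C4 should ease the loss of the carbon-oxygen bond, and the carbonate oxygen on C7 should loosen the ring. The forecaster judged that this help would reduce the price of the double break without removing it. For the reaction energy, the forecaster expected a downhill step on the electronic surface, since carbon dioxide and an extended conjugated diene would be gained.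

How high is the saddle point, and on what scale? Barriers are counted from the reactant at its lowest located minimum; unless something else is named they are given in electronic energy, in the gas phase, at ωB97M-V/def2-TZVP//B3LYP-D3(BJ)/def2-SVP. The calculation finds a barrier in electronic energy above the reactant at its lowest located minimum at ωB97M-V/def2-TZVP//B3LYP-D3(BJ)/def2-SVP in the gas phase that comes to 37.0 kcal/mol. The blind forecast of 34.0 kcal/mol for the barrier in electronic energy above the reactant at its lowest located minimum at ωB97M-V/def2-TZVP//B3LYP-D3(BJ)/def2-SVP in the gas phase came out 3.0 kcal/mol too low.

What remains of that figure once the vibrations count? Zero-point motion enters with a barrier in electronic energy with zero-point energy above the reactant at its lowest located minimum at ωB97M-V/def2-TZVP//B3LYP-D3(BJ)/def2-SVP in the gas phase that comes to 34.7 kcal/mol. Enthalpy brings a barrier in enthalpy above the reactant at its lowest located minimum at ωB97M-V/def2-TZVP//B3LYP-D3(BJ)/def2-SVP in the gas phase that comes to 34.9 kcal/mol. The harmonic treatment of free energy stands at a barrier in free energy (harmonic, 1 atm) above the reactant at its lowest located minimum at ωB97M-V/def2-TZVP//B3LYP-D3(BJ)/def2-SVP in the gas phase that comes to 34.5 kcal/mol. Does the handling of the low modes move anything? Treated after Grimme, they leave a barrier in free energy (low modes after Grimme, 1 atm) above the reactant at its lowest located minimum at ωB97M-V/def2-TZVP//B3LYP-D3(BJ)/def2-SVP in the gas phase that comes to 34.4 kcal/mol. The standard state of a free energy for dissolved molecules is the fixed concentration, or for a gas the fixed pressure, at which each species is counted. The concentration reference brings a barrier in free energy (low modes after Grimme, 1 M) above the reactant at its lowest located minimum at ωB97M-V/def2-TZVP//B3LYP-D3(BJ)/def2-SVP in the gas phase that comes to 34.4 kcal/mol.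

Where does the step lead, and from which end points should that be judged? The two sides show a reaction energy of 0.9 kcal/mol in electronic energy between the separate, relaxed molecules of the two sides at ωB97M-V/def2-TZVP//B3LYP-D3(BJ)/def2-SVP in the gas phase. The blind forecast of -8.0 kcal/mol for the reaction energy in electronic energy between the separate, relaxed molecules of the two sides at ωB97M-V/def2-TZVP//B3LYP-D3(BJ)/def2-SVP in the gas phase came out 8.9 kcal/mol too low. The path holds a reaction energy of -5.4 kcal/mol in electronic energy between the minima at the two ends of the path at ωB97M-V/def2-TZVP//B3LYP-D3(BJ)/def2-SVP in the gas phase. It also has a reaction energy of -8.5 kcal/mol in electronic energy between the minima at the two ends of the path at B3LYP-D3(BJ)/def2-SVP in the gas phase.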